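On seeing `C[C:2]#[N+:8][O-:4].COB(OC)[C:9]#[CH:6]>>COB(OC)[c:9]1[c:2](C)[n:8][o:4][cH:6]1`, the forecaster mistook the carbon end of the dipole for the more nucleophilic terminus, which in a nitrile oxide is the oxygen, and thought that the carbon end would be the better-overlapping one and that the oxygen end would lag. As drawn, from left to right, this step is a 1,3-dipolar cycloaddition of a nitrile oxide to an alkyne. Partner A is `C[C:2]#[N+:8][O-:4]`, which bears C2, O4 and N8, and partner B is `[CH:6]#[C:9]B(OC)OC`, which bears C6 and C9. In partner A, C2 carries the methyl group and is triply bonded to N8, which bears the formal positive charge, while O4 bears the formal negative charge. In partner B, C9 carries the boron atom with its two methoxy groups, and C6 carries a hydrogen atom. Two bonds form, C2-C9 and O4-C6, and the drawn product has a ring of five atoms: C2, N8, O4, C6 and C9.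

The forecaster reasoned that the boron group would draw electron density from the alkyne. It argued, mistakenly, that this would make C9 the natural site for attack by the supposedly nucleophilic dipole carbon; a π-accepting boron group makes the far carbon, C6, the more electrophilic one. The terminal carbon C6 was thought to leave the oxygen end unhindered. The forecaster assumed that the complex of the two partners would already have paid for the lost translational and rotational freedom. The barrier above that complex should then be typical for a nitrile oxide and an activated terminal alkyne. At the transition state, C2-C9 was expected to be the shorter forming bond. O4-C6 should be the longer one, with the lag of the oxygen end showing in its length. The forecaster judged that the forming bonds would still be long and the alkyne only slightly bent. It concluded that a strongly exergonic step of this kind would have an early transition state.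

Now the calculation, beginning with the geometry of the saddle point. The optimised structure has C2-C9 at 2.26 Å at the transition state. The forecast of 2.25 Å for C2-C9 is 0.01 Å shorter than the calculated value and counts as a hit. Its companion in the ring closure stands with O4-C6 at 2.19 Å. The forecast of 2.55 Å for O4-C6 is 0.36 Å longer than the calculated value. The ring at the other end of the path carries C2-C9 at 1.45 Å at the product end of the path and O4-C6 at 1.33 Å.

How far have the two new bonds come at the saddle point? The bond orders are of Wiberg's kind, in the IAO basis and the charges are IAO charges, at B3LYP-D3(BJ)/def2-SVP. The structure carries a C2-C9 bond order of 0.25 at the transition state and an O4-C6 bond order of 0.25. On average the two forming bonds stand at 21% of their change in bond order. The blind forecast that the transition state would be early holds: this is an early transition state. Along the path the bonds change in one stage, and at the transition state, O4-C6 and C2-C9 are about equally far along. The calculation also assigns this structure a synchronicity of 0.99 at the transition state. The bonds of the two partners appear at the same point with an N8-O4 bond order of 1.38 at the transition state, a C2-N8 bond order of 2.15 and a C9-C6 bond order of 2.56.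

From here on, energies enter. Unless something else is named, barriers are counted from the complex of the two partners and given in free energy (low modes after Grimme, 1 M), in the gas phase, at ωB97M-V/def2-TZVP//B3LYP-D3(BJ)/def2-SVP. The frontier orbitals of the two partners come next. The gap from the HOMO of partner A to the LUMO of partner B at B3LYP-D3(BJ)/def2-SVP, 6.4 eV, is smaller than the gap from the HOMO of partner B to the LUMO of partner A at B3LYP-D3(BJ)/def2-SVP, 8.5 eV. Reaching the saddle point also deforms each partner. The electronic distortion energy of partner B at B3LYP-D3(BJ)/def2-SVP in the gas phase, 4.5 kcal/mol, is smaller than that of partner A, 18.6 kcal/mol. The deformed molecules then meet with an electronic interaction energy of -14.9 kcal/mol between the two distorted partners at the transition state at B3LYP-D3(BJ)/def2-SVP in the gas phase. For the step as a whole, the calculation arrives at a -67.2 kcal/mol reaction energy at ωB97M-V/def2-TZVP//B3LYP-D3(BJ)/def2-SVP in the gas phase, in free energy (low modes after Grimme, 1 M), between the minima at the two ends of the path. The climb has two figures, and the first is a barrier of 8.3 kcal/mol at B3LYP-D3(BJ)/def2-SVP in the gas phase, in electronic energy, above the separated molecules. The second figure is a barrier of 19.2 kcal/mol at ωB97M-V/def2-TZVP//B3LYP-D3(BJ)/def2-SVP in the gas phase, in free energy (low modes after Grimme, 1 M), above the complex of the two partners. The blind forecast of 19.0 kcal/mol for the barrier in free energy (low modes after Grimme, 1 M) above the complex of the two partners at ωB97M-V/def2-TZVP//B3LYP-D3(BJ)/def2-SVP in the gas phase lies 0.2 kcal/mol under the calculated value and counts as a hit.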